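What did the forecaster have to go on? Only the two drawn structures, the list of bonds that change, and the method and medium of the calculation. It had no geometry of the saddle point and no energy.

What do the structures show? The reactant is `[H]/[N:3]=[C:1](\C)[C:8](=C)[CH:9]=O` and the product is `C=[C:8]=[C:1](C)[NH:3][CH:9]=O`. In the reactant the formyl carbon C9 is bonded to C8, C8 is bonded to C1, and C1 carries a methyl group and a double bond to N3, which bears a hydrogen. In the product C9 is bonded to N3, and C8 stands in the middle of two cumulated double bonds. Between the two pictures C9-N3 forms and C8-C9 breaks. C1-C8 rises to a double bond, and C1-N3 drops to a single bond. The four atoms C9, C8, C1 and N3 make up the ring of the transition state.

How did the forecaster reason toward a barrier? The forecaster pictured a shift of the formyl group from carbon to nitrogen through that four-membered ring. It reasoned that the carbonyl oxygen would help by taking up negative charge as nitrogen adds to C9. The forecaster thought that the small ring and the change from a conjugated system to cumulated double bonds would both cost energy. It expected the barrier to stay below that of a thermal shift of an alkyl group from carbon to carbon.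

What did it expect of the saddle point? The forecaster judged that the newly made amide would pull the product below the reactant, and it expected a central transition state. It expected the breaking bond to be stretched, and it expected the forming bond to be the shorter of the two, since it thought that the nitrogen would already have committed to the carbonyl carbon.

What does the geometry look like? The calculation gives lengths of 1.56 Å for C9-N3 and 1.93 Å for C8-C9 at the transition state.

How far have the bonds changed? For what comes next, bond orders are Wiberg bond orders in the IAO basis and charges are IAO charges, at B3LYP-D3(BJ)/def2-SVP on the data set's geometries. The calculation gives a bond order of 0.79 for C9-N3 at the transition state and a bond order of 0.50 for C8-C9. The two ring bonds that keep their atoms show a bond order of 1.30 for C1-C8 and a bond order of 1.47 for C1-N3. As shares of the change: C9-N3 stands at 66% of its change in bond order, and C8-C9 stands at 53% of its change in bond order. Over both, on average the two forming and breaking bonds stand at 59% of their change in bond order. The calculation also gives a synchronicity of 0.89 at the transition state.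

How high is the saddle point? A word on the convention: unless something else is named, an energy here is an electronic energy at B3LYP-D3/TZVP in the gas phase, and a barrier is counted from the reactant as the data set optimised it on its own. The energies are the RGD1 data set's own, at B3LYP-D3/TZVP; the set assigned the saddle point to this reaction with a trained classifier and reports no path followed from it at a DFT level; bond orders and charges are ours, at B3LYP-D3(BJ)/def2-SVP on the data set's geometries. The calculation gives a 48.2 kcal/mol barrier in electronic energy at B3LYP-D3/TZVP in the gas phase (above the reactant as the data set optimised it on its own). Between the two sides it gives a reaction energy of 5.2 kcal/mol in electronic energy at B3LYP-D3/TZVP in the gas phase (between the molecules of the two sides, each as the data set optimised it on its own). For the back reaction it gives a 43.0 kcal/mol reverse barrier in electronic energy at B3LYP-D3/TZVP in the gas phase (above the product as the data set optimised it on its own). At this level the product lies above the reactant, so the forecaster's guess that the amide would pull it below does not hold.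

What became of the guesses? On the barrier: the blind forecast of 33.0 kcal/mol for the barrier in electronic energy at B3LYP-D3/TZVP in the gas phase (above the reactant as the data set optimised it on its own) came out 15.2 kcal/mol too low. On the forming bond: the blind forecast of 1.85 Å for C9-N3 at the transition state came out 0.29 Å too long. On the breaking bond: the forecast of 2.05 Å for C8-C9 came out 0.12 Å too long, which counts as a hit. On the look of the saddle point: the blind forecast that the transition state would be central holds: this is a central transition state.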